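The reactant `COC(OC)[C:8]1([C:2](=O)[N:6]=[N+:4]=[N-:3])CC1` contains a three-membered carbon ring. One ring carbon, C8, carries two groups outside the ring: a dimethoxymethyl group and the carbonyl carbon C2. C2 in turn holds a doubly bonded oxygen and the azide chain, with N6 bonded to N4 and N4 bonded to N3, a formal positive charge on N4 and a formal negative charge on N3. The reacting atoms thus form one connected chain from the ring carbon through the carbonyl carbon into the nitrogen atoms. The step as drawn is `COC(OC)[C:8]1([C:2](=O)[N:6]=[N+:4]=[N-:3])CC1>>COC(OC)[C:8]1([N:6]=[C:2]=O)CC1.[N:4]#[N:3]`. As drawn, from left to right, this step is a Curtius rearrangement.

Comparing the two sides gives the list of changes. C8-N6 forms, while C8-C2 and N6-N4 break. C2-N6 rises to a double bond, and N3-N4 to a triple bond. N3 and N4 leave as `[N:4]#[N:3]`, and the organic product is `COC(OC)[C:8]1([N:6]=[C:2]=O)CC1`, in which C8 carries N6 where the reactant had C2. N6 therefore exchanges one neighbour, N4, for another, C8, and C2 keeps N6 and its oxygen. The dimethoxymethyl group stays on C8 on both sides, the ring is drawn unchanged, and the oxygen on C2 keeps its double bond.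

This leaves several questions open. Where on the path does the transition state lie, and how high is it? How does N6-N4 stand there against the two bonds at C8? Do the three bonds that form or break change together, or one after the other? And what energy separates the two ends of the path?

What follows is electronic energy at B3LYP-D3(BJ)/def2-SVP in the gas phase wherever nothing else is named, with each barrier counted from the minimum at the reactant end of the path. Charges are IAO charges and bond orders are Wiberg bond orders in the IAO basis.

The distances to look at are those of C8-N6, C8-C2 and N6-N4. At 2% of the stretch of the path in which the bonds change the electronic energy at B3LYP-D3(BJ)/def2-SVP in the gas phase is 14.3 kcal/mol above the minimum at the reactant end of the path, with C8-N6 at 2.38 Å (bond order 0.02), C8-C2 at 1.53 Å (0.93), N6-N4 at 1.38 Å (1.28).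

The next thing to locate is the energy maximum. The transition state lies at 24% of the stretch of the path in which the bonds change. Judged by how far the bond changes have come, the transition state is early. The climb to this saddle point comes out as a barrier of 38.0 kcal/mol in electronic energy above the minimum at the reactant end of the path at B3LYP-D3(BJ)/def2-SVP in the gas phase. The same saddle point carries a barrier of 30.1 kcal/mol in electronic energy above the minimum at the reactant end of the path at ωB97M-V/def2-TZVP//B3LYP-D3(BJ)/def2-SVP in the gas phase. The comparison to make at this place is between N6-N4 and the two bonds at C8. At the transition state, N6-N4 is further along than C8-N6, and at the transition state, N6-N4 is further along than C8-C2.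

Each of the three bonds also has its own mark on the path. N6-N4 is half changed at 17% of the stretch of the path in which the bonds change, C8-C2 is half changed at 46% of that stretch, and C8-N6 is half changed at 48% of that stretch. What form does the path take as a whole? The path runs in one stage. And what is the sequence of the bonds? Along the path N6-N4 changes before C8-C2, and along the path C8-N6 lags behind N6-N4. What of the two bonds at C8? Along the path C8-C2 and C8-N6 change together.

The next place to look is C8, bonded in the drawing to C2 on one side of the arrow and to N6 on the other. At 74% of the stretch of the path in which the bonds change the electronic energy at B3LYP-D3(BJ)/def2-SVP in the gas phase is 10.7 kcal/mol below the minimum at the reactant end of the path, with C8-N6 at 1.56 Å (bond order 0.81), C8-C2 at 1.92 Å (0.16), N6-N4 at 2.50 Å (0.02). At 74% of that stretch the path is not yet at its end: the energy there lies 35.9 kcal/mol above the minimum at the product end of the path. The step has a reaction energy in electronic energy between the minima at the two ends of the path at B3LYP-D3(BJ)/def2-SVP in the gas phase that comes to -46.6 kcal/mol. With the geometries unchanged, a better level, ωB97M-V/def2-TZVP, gives this step a reaction energy of -54.4 kcal/mol.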